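Which bonds change in the step `C/[N:8]=[CH:7]/[CH:6]=[C:4](/c1ccoc1)[O:2][SiH:5](C)C>>C[N:8](/[CH:7]=[CH:6]\[C:4](c1ccoc1)=[O:2])[SiH:5](C)C`, and what stands at its reacting atoms? In the reactant `C/[N:8]=[CH:7]/[CH:6]=[C:4](\[O:2][SiH:5](C)C)c1ccoc1`, the silicon Si5 carries one hydrogen and two methyl groups and is bonded to O2. O2 is the oxygen of a silyl enol ether, and its carbon C4 bears a furan ring. The receiving atom N8 is an imine nitrogen with one methyl group, doubly bonded to C7. The step drawn here, read from left to right, is a 1,5-shift of a silyl group from oxygen to nitrogen. The five atoms of the shift are O2, C4, C6, C7 and N8, with O2 and N8 at the two ends of the chain and one hydrogen on each of C6 and C7.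

The product `C[N:8](/[CH:7]=[CH:6]\[C:4](=[O:2])c1ccoc1)[SiH:5](C)C` is an isomer of the reactant, a ketone whose carbonyl carbon C4 bears the furan ring, with silicon now on nitrogen. N8-Si5 is the new bond, and O2-Si5 breaks. One bond forms and one breaks, and neither side carries a formal charge. The drawn bonds of the chain change with them: C4-O2 rises to a double bond, N8-C7 drops to a single bond, and C6-C4 drops to a single bond. The two carbons that bear hydrogen, singly bonded to each other in the reactant, are doubly bonded in the product.

The class is one in which one molecule becomes another; for both reaction energies the reactant side's energy is taken off the product side's: a difference between the reactant and the product, each at its lowest located minimum; everything here is at B3LYP-D3(BJ)/def2-SVP in the gas phase, the geometries and harmonic frequencies too. This step has an electronic reaction energy of -1.3 kcal/mol; with zero-point energy it stands at -0.5 kcal/mol: a correction of +0.8 kcal/mol. Every vibration keeps some energy even at absolute zero, its zero-point energy; no molecule is gained or lost here, so the correction reflects stiffer or softer vibrations, not more or fewer of them. Leaving the class aside and counting all 14,077 computed steps in which one molecule becomes another, none larger than 26 non-hydrogen atoms, the corrections centre on a median of 0.0 kcal/mol, with four in five between -0.9 kcal/mol and +1.8 kcal/mol; for any such step of a class not counted here the electronic reaction energy stands as the estimate; margin 1.8 kcal/mol. +0.7 kcal/mol is the median correction of 66 counted steps of this one class; four in five of them lie from +0.3 kcal/mol to +1.0 kcal/mol; the step told here stands inside that range. To estimate the reaction energy with zero-point energy of a further step of this class, add 0.7 kcal/mol to its electronic reaction energy and allow 0.4 kcal/mol, as far as that range reaches from the median; what the margin covers is the correction's spread, not the error of a reaction energy. Here the rule by the count of molecules leaves -1.3 kcal/mol as it stands, and the calculation gives -0.5 kcal/mol: a gap of 0.8 kcal/mol, inside that rule's margin of 1.8 kcal/mol. With the class's median instead, -1.3 kcal/mol plus 0.7 kcal/mol makes -0.6 kcal/mol, 0.1 kcal/mol away from the computed -0.5 kcal/mol, inside the class's margin of 0.4 kcal/mol; here the class's rule comes nearer.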